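`COC(=O)[N-:7]/[N+:9](C)=[N:1]/C.N#CC[CH:3]=[CH2:5]`

Two bonds have to be made, N1-C5 and N7-C3, and none has to be broken outright, in the reaction `COC(=O)[N-:7]/[N+:9](C)=[N:1]/C.N#CC[CH:3]=[CH2:5]>>COC(=O)[N:7]1[N:9](C)[N:1](C)[CH2:5][C@@H:3]1CC#N`. The step drawn here, read from left to right, is a 1,3-dipolar cycloaddition of an azimine to an alkene. On the left stands the azimine `C/[N:1]=[N+:9](\C)[N-:7]C(=O)OC`, an open chain of three nitrogens running N7, N9, N1. N7 carries a methoxycarbonyl group and the formal negative charge; N9, the middle atom, carries a methyl group and the formal positive charge; N1 carries the second methyl group and is joined to N9 by the drawn double bond. Its partner is the alkene `[CH2:5]=[CH:3]CC#N`, whose double bond C5-C3 has a methylene end at C5, while C3 carries one hydrogen and the cyanomethyl group. On the right stands a single neutral molecule, `COC(=O)[N:7]1[C@@H:3](CC#N)[CH2:5][N:1](C)[N:9]1C`, with a saturated ring of five atoms in the sequence N7, N9, N1, C5, C3. N1-N9 drops to a single bond, and C5-C3 drops to a single bond. The formal charges on N7 and N9 are gone. C5 is now a ring methylene between N1 and C3. C3, bonded to N7, C5, the cyanomethyl group and hydrogen, is a stereocentre, drawn with one defined configuration. By reaction energy is meant the difference between the separate, relaxed molecules of the two sides; the geometries come from B3LYP-D3(BJ)/def2-SVP and stay the same at both levels; electronic energies in the gas phase are used throughout. This step's reaction energy is -46.6 kcal/mol at M06-2X/def2-TZVP and -48.3 kcal/mol at ωB97M-V/def2-TZVP, a shift of -1.7 kcal/mol. Over 232 counted steps of this class, the shift has a median of -2.1 kcal/mol, eight of ten from -2.6 kcal/mol to -1.2 kcal/mol; this step, one of those counted, lies inside that span. For a further step of this class, the reaction energy at ωB97M-V/def2-TZVP is estimated as the one at M06-2X/def2-TZVP less 2.1 kcal/mol, give or take 0.9 kcal/mol (how far that span reaches from its median); that margin is on the change of level alone. Applied to this step, the rule turns -46.6 kcal/mol into -48.7 kcal/mol (less 2.1 kcal/mol); the calculation at ωB97M-V/def2-TZVP has -48.3 kcal/mol, a gap of 0.4 kcal/mol, inside the margin.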